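At the reactant end two molecules stand side by side. One is `C/[N+:4]([CH2-:1])=[CH:9]/c1ccccc1`, in which N4 carries a methyl group and a formal positive charge, C1 is a methylene end with a formal negative charge, and C9 bears the phenyl ring. The other is `CC(=O)[C:5]#[CH:3]`, an alkyne whose C5 holds the acetyl group while C3 holds a hydrogen.

The product is `CC(=O)[C:5]1=[CH:3][CH2:1][N:4](C)[C@H:9]1c1ccccc1`. Read against the reactants, two bonds form. C9-C5 closes between the phenyl-bearing carbon and the acetyl-bearing carbon. C1-C3 closes between the methylene end and the terminal alkyne carbon. C9-N4 drops to a single bond, and the triple bond C5-C3 is drawn as a double bond in the ring. The reacting atoms C1, N4, C9, C5 and C3 make up a ring of five atoms.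

What remains open? Where on the path does the transition state lie, how high is it, and do the two new bonds close together or one after the other?

Two conventions come in at this point. For every energy that follows, the level is B3LYP-D3(BJ)/def2-SVP in the gas phase and the energies are given in electronic energy, unless something else is named; a barrier is counted from the complex of the two partners. For every statement on how far a bond has come, the bond orders are of Wiberg's kind, in the IAO basis.

Where do the four carbon atoms of the new bonds stand at the start of the stretch? The things to look at are the two gaps between the partners. In the calculation, 1% into the stretch of the path in which the bonds change, the electronic energy at B3LYP-D3(BJ)/def2-SVP in the gas phase stands at 1.1 kcal/mol above the complex of the two partners; C9-C5 is 2.91 Å long (bond order 0.05), C1-C3 is 2.59 Å long (0.13).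

Where does the top of the path come? According to the computed path, the transition state comes at 11% of the stretch of the path in which the bonds change. As to its character, judged by how far the bond changes have come, the transition state is early.

How high is that top? The path's own energy profile shows a 1.7 kcal/mol barrier in electronic energy above the complex of the two partners at B3LYP-D3(BJ)/def2-SVP in the gas phase. Single-point energies on the same geometries give a 3.4 kcal/mol barrier in electronic energy above the complex of the two partners at ωB97M-V/def2-TZVP//B3LYP-D3(BJ)/def2-SVP in the gas phase.

Do the two new bonds keep pace with each other? On the sequence, along the path C9-C5 lags behind C1-C3. For the methylene end and the alkyne terminus, C1-C3 reaches half of its change at 24% of the stretch of the path in which the bonds change. For the other pair of carbons, C9-C5 reaches half of its change at 65% of that stretch.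

Does anything rest between these two events? On the form of the profile, the path runs in two stages through a single transition state, with no minimum between them.

What is left to look at is the product end, where the five-membered ring of the drawn product is the thing to check: both gaps, both bond orders, and the energy. There, 98% into the stretch of the path in which the bonds change, the electronic energy at B3LYP-D3(BJ)/def2-SVP in the gas phase stands at 51.3 kcal/mol below the complex of the two partners; C9-C5 is 1.55 Å long (bond order 0.92), C1-C3 is 1.53 Å long (1.00).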